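Begin with the drawing: `O=C1O[C@H](C[OH:8])Cc2ccccc21.Cn1cc[n+:6]([C:3](C)=O)c1.CC(=O)[O-:4]>>C[C:3](=O)[O:8]C[C@@H]1Cc2ccccc2C(=O)O1.CC(=O)[OH:4].Cn1cc[n:6]c1`. On the left you have three partners. The substrate `O=C1O[C@H](C[OH:8])Cc2ccccc21` carries its hydroxyl group, O8-H8, on a methylene group attached to the lactone ring. The acetyl methylimidazolium `C[C:3](=O)[n+:6]1ccn(C)c1` holds its acetyl carbon C3 on N6 of a positively charged ring. The acetate `CC(=O)[O-:4]` bears the negative charge, and O4 is the oxygen to watch. On the right, O8 is bonded to C3 in the ester, the former H8 sits on O4, and N6 belongs to a neutral ring. So O8-C3 forms and H8-O4 forms, while C3-N6 breaks and O8-H8 breaks.

In kind, the step is an acyl transfer from an acyl imidazolium ion to an alcohol, with a carboxylate taking the proton.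

What would you reason with only this drawing in hand? The forecaster saw the structures, the changing bonds, the method and the questions, but no number. The forecaster reasoned that C3 would be strongly electrophilic on its cationic ring, and that the neutral ring would be an excellent leaving group. It reasoned that a free alkoxide would cost too much, so the proton should not move ahead of the new carbon-oxygen bond. It thought that the proton should shift favourably only once O8 had begun donating electron density into C3. The two motions should therefore be coupled.

How should the saddle point look, then? The forecaster pictured a long but substantially formed contact between O8 and C3. It pictured the O8-H8 bond as clearly stretched, with the proton slightly nearer O8. And how high should the barrier be? The forecaster judged that the cost would lie in disrupting the ion pair and reorganising the acetyl group. It expected the strong electrophile and a well-placed base to offset that cost.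

Now for the calculation.

Behind both geometries and energies stands OrbMol v2 (a neural network potential). The potential was built to copy ωB97M-V with def2-TZVPD. A small network taught on similar steps at the potential's target DFT level corrected each electronic energy.

Barriers count from the minimum on the reactant side, in gas-phase electronic energy; at the reactant end the molecules form a single complex.

So how high is the climb? It comes out as a barrier of 5.0 kcal/mol. The blind guess of 9.0 kcal/mol for the barrier ended up 4.0 kcal/mol too high. The balance of the whole step is a -21.5 kcal/mol reaction energy between the minima at either end, where the products stay together as one complex. The start is one located arrangement of the partners, in one conformer, which need not be the lowest.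

Turn now to the pictures themselves, bond by bond. Bond orders are Wiberg values, by GFN2-xTB. What about the bond to the leaving ring? Here you find C3-N6 measuring 1.47 Å at the path's start, against C3-N6 at 1.53 Å in the transition structure. The saddle point also gives a C3-N6 bond order of 0.81.

What about acetate's oxygen? At the saddle point you meet H8-O4 at 1.22 Å in the transition state, with an H8-O4 bond order of 0.42. On the product side stands H8-O4 at 0.98 Å at the end of the path.

Where is the new carbon-oxygen bond? In the product you read O8-C3 at 1.37 Å at the path's product end. The saddle point carries an O8-C3 bond order of 0.38 at the saddle, with O8-C3 at 1.88 Å at the transition state. The forecast of 1.70 Å for O8-C3 proved 0.18 Å too short.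

Which bond remains? The reactant side shows O8-H8 at 1.00 Å at the path's start. The saddle point has an O8-H8 bond order of 0.42 in the transition structure, with an O8-H8 length of 1.19 Å at the saddle point. The forecast of 1.20 Å for O8-H8 came out 0.01 Å too long. Electronic energies include no zero-point energy, while a hydrogen moves in this step. The path ends with the imidazole off the carbon, and a shallow adduct in between cannot be ruled out at the reference level.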